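`C=C/[CH:6]=[CH:3]\[CH:4]=[CH:5]/[CH2:1]C1CCC1>>C=C[CH2:6]/[CH:3]=[CH:4]\[CH:5]=[CH:1]\C1CCC1`

`C=C/[CH:6]=[CH:3]\[CH:4]=[CH:5]/[CH2:1]c1cccc([N+](=O)[O-])c1>>C=C[CH2:6]/[CH:3]=[CH:4]\[CH:5]=[CH:1]\c1cccc([N+](=O)[O-])c1`

The two reactions drawn here belong to one class: read from left to right, each is a [1,5]-sigmatropic hydrogen shift.

Same in both reactions: an open chain of seven carbons carrying three conjugated double bonds, with a saturated carbon, C1, at one end. The chain runs from a vinyl group through C6, C3, C4 and C5 to C1, and C1 holds H1, a second hydrogen and the group that varies. In both the cyclobutyl member and the 3-nitrophenyl member, H1 moves along the chain from C1 to C6: H1-C1 breaks and H1-C6 forms. The double bonds shift in the same step. C3-C6 drops to a single bond, and so does C5-C4. C4-C3 rises to a double bond, and C1-C5 rises to a double bond. The vinyl group on C6 keeps its double bond as drawn.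

The one change is the group on C1, an atom that loses a bond. The cyclobutyl member carries a saturated four-membered carbon ring, joined through one ring carbon. The 3-nitrophenyl member carries a six-membered benzene ring, joined through one ring carbon, with a nitro group in the meta position. Each product has the group on C1, now a doubly bonded carbon holding one hydrogen. C6 has become a methylene carbon between the vinyl group and a conjugated pair of double bonds, C4-C3 and C1-C5.

The kind of energy and the medium stay the same throughout: electronic energy, in the gas phase; each structure is the one optimised at B3LYP-D3(BJ)/def2-SVP, whatever the level of its energy; either member's barrier starts from the reactant at its lowest located minimum; at 1.0 kcal/mol or less a gap counts as too close to call.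

The cyclobutyl member comes to a barrier of 39.7 kcal/mol at B3LYP-D3(BJ)/def2-SVP, the 3-nitrophenyl member to one of 36.0 kcal/mol, a gap of 3.7 kcal/mol with the 3-nitrophenyl member as the lower.

At ωB97M-V/def2-TZVP one finds a barrier of 41.9 kcal/mol for the cyclobutyl member and of 39.1 kcal/mol for the 3-nitrophenyl member, a gap of 2.8 kcal/mol with the 3-nitrophenyl member as the lower.

The cyclobutyl member's barrier moves by +2.2 kcal/mol from B3LYP-D3(BJ)/def2-SVP to ωB97M-V/def2-TZVP, the 3-nitrophenyl member's by +3.1 kcal/mol: the gap (the 3-nitrophenyl member's barrier less the cyclobutyl member's) goes from -3.7 kcal/mol to -2.8 kcal/mol and so moves by 0.9 kcal/mol.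

Across 243 counted pairs of 139 reactions in this class, a barrier's move has a median size of 2.5 kcal/mol, a gap's move one of 0.6 kcal/mol, and eight of ten gaps move by no more than 1.0 kcal/mol; taken over the 113 pairs whose gap is called at B3LYP-D3(BJ)/def2-SVP: the same order at ωB97M-V/def2-TZVP in 89, the other order in none, too close to call in 24; this pair is one of those counted.

Turning to a further pair of the class, the gap at ωB97M-V/def2-TZVP is estimated as the gap at B3LYP-D3(BJ)/def2-SVP, plus or minus 1.0 kcal/mol in eight cases of ten; a single barrier is another matter: its median move, 2.5 kcal/mol, is at least twice the gap's, 0.6 kcal/mol; what is counted is what the change of level does to a pair's gap, not the error of either level.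

With 0.9 kcal/mol, the move of this pair's gap lies within the allowance of 1.0 kcal/mol; the 3-nitrophenyl member has the lower barrier at B3LYP-D3(BJ)/def2-SVP and at ωB97M-V/def2-TZVP alike: the order holds.

How often such an estimate holds was counted on some computed cases of the class; for further cases it may hold less often.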